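Question: for the fragmentation `CC[C:6](=O)[C:9]([OH:1])([OH:7])[O:3]C>>[H]/[O+:1]=[C-:9]\[OH:7].CC[C:6](=O)[O:3]C`, how high is the barrier at the level of the geometries, and what do the other levels give for the same saddle point?

Answer. The bonds come before anything else. C6-O3 forms, while C9-C6 breaks and C9-O3 breaks. In the reactant `CC[C:6](=O)[C:9]([OH:1])([OH:7])[O:3]C`, C9 carries four substituents: the ketone carbon C6, the methoxy oxygen O3, and the two hydroxyl oxygens O1 and O7. The methoxy group therefore leaves C9 and arrives at the neighbouring carbonyl carbon C6, which turns the ketone into the methyl ester `CC[C:6](=O)[O:3]C`. What remains of C9 keeps only its two hydroxyl groups and departs as `[H]/[O+:1]=[C-:9]\[OH:7]`. At the saddle point the three atoms C6, C9 and O3 form a ring, and the bonds from C9 to its hydroxyl oxygens lie outside that ring.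

The saddle point and the minima on both sides of it were optimised at B3LYP-D3(BJ)/def2-SVP; every other level is a single point on those structures. Two questions are open. How high is the climb to this three-membered arrangement, and where do the separated fragments end relative to the reactant? A convention is needed before any energy is quoted: what follows is electronic energy at B3LYP-D3(BJ)/def2-SVP in the gas phase wherever nothing else is named, with each barrier counted from the minimum at the reactant end of the path.

For the climb, the optimised structures yield a barrier in electronic energy above the minimum at the reactant end of the path at B3LYP-D3(BJ)/def2-SVP in the gas phase that comes to 43.9 kcal/mol. The products end at a reaction energy of 24.8 kcal/mol in electronic energy between the minima at the two ends of the path at B3LYP-D3(BJ)/def2-SVP in the gas phase.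

What does the same functional give once its dispersion term is taken away? The single points return a barrier in electronic energy above the minimum at the reactant end of the path at B3LYP/def2-SVP//B3LYP-D3(BJ)/def2-SVP in the gas phase that comes to 43.8 kcal/mol, along with a reaction energy of 23.0 kcal/mol in electronic energy between the minima at the two ends of the path at B3LYP/def2-SVP//B3LYP-D3(BJ)/def2-SVP in the gas phase. As for the term itself, at B3LYP-D3(BJ)/def2-SVP, in electronic energy, the D3(BJ) dispersion term moves the barrier, counted from the minimum at the reactant end of the path, by 0.0 kcal/mol, which counts as about the same.

What does the remaining level say? Here the calculation finds a barrier in electronic energy above the minimum at the reactant end of the path at M06-2X/def2-TZVP//B3LYP-D3(BJ)/def2-SVP in the gas phase that comes to 46.3 kcal/mol, and for the fragments a reaction energy of 25.0 kcal/mol in electronic energy between the minima at the two ends of the path at M06-2X/def2-TZVP//B3LYP-D3(BJ)/def2-SVP in the gas phase. Set against the level of the geometries, going from B3LYP-D3(BJ)/def2-SVP to M06-2X/def2-TZVP//B3LYP-D3(BJ)/def2-SVP, in electronic energy in the gas phase, raises the barrier, counted from the minimum at the reactant end of the path, by 2.4 kcal/mol.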